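`C[CH:6]([CH2:7]O)[C:3](O)(O)[CH:1]=O`

Let us start with what the drawing tells you. C3 carries two hydroxyl groups and is bonded to C1, the aldehyde carbon. On its other side C3 is bonded to C6, and C6 bears a methyl group and C7, a methylene end with a hydroxyl group of its own. So the four atoms to watch form a chain, C1, C3, C6, C7, with oxygen on three of them.

Here is the step as drawn: `C[CH:6]([CH2:7]O)[C:3](O)(O)[CH:1]=O>>C[CH:6]=[C:3](O)O.O=[CH:1][CH2:7]O`. What has to happen to the bonds? Read them off both sides. C7-C1 forms, C3-C1 breaks, C6-C7 breaks, and C3-C6 rises to a double bond. On the right you find two molecules: `C[CH:6]=[C:3](O)O`, where C3 keeps both hydroxyl groups, and `O=[CH:1][CH2:7]O`, where C1 keeps its aldehyde oxygen. Keep your eye on C1: it enters bonded to C3 and comes out bonded to C7. Do the same for C6: it enters singly bonded to C3 and to C7, and comes out doubly bonded to C3. At the transition state the reacting atoms form a ring of four atoms.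

What would you forecast with only these drawings in hand? The forecaster reasoned that a four-center shift of this kind would have poor orbital overlap. It argued that no lone pair would be placed to relay electrons through the ring. The forecaster judged the height of the barrier from these two thoughts. The forecaster reasoned that the two hydroxyl groups on C3 would push electron density into C3-C1 as it stretched. To the forecaster, that cleavage should be the easiest part of the motion. It argued that C7 would have to travel across C3, and it expected the migration to lag. From the structures one would then expect C3-C1 to lengthen first. After that, C7 should swing over and C7-C1 should close with C6-C7 letting go. That sequence would make a path in two stages. The transition state should sit around the middle of the path.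

Now leave the forecast and walk the path. Two things to fix in your mind for what comes next. Barriers are counted from the minimum at the reactant end of the path; unless something else is named they are given in electronic energy, in the gas phase, at B3LYP-D3(BJ)/def2-SVP. The bond orders are of Wiberg's kind, in the IAO basis.

Where along the path does the top lie? The transition state comes at 55% of the stretch of the path in which the bonds change. The blind forecast that the transition state would be central holds: judged by how far the bond changes have come, the transition state is central.

Stop at that point and look at the three carbon-carbon bonds on our list, the new one on C1 and the two that are going. 55% into the stretch of the path in which the bonds change, the electronic energy at B3LYP-D3(BJ)/def2-SVP in the gas phase stands at 82.1 kcal/mol above the minimum at the reactant end of the path; C7-C1 is 1.94 Å long (bond order 0.53), C3-C1 is 1.63 Å long (0.72), C6-C7 is 2.38 Å long (0.24).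

How high did you have to go to stand there? The climb comes out as a barrier of 82.1 kcal/mol in electronic energy above the minimum at the reactant end of the path at B3LYP-D3(BJ)/def2-SVP in the gas phase. Beside it stands a barrier of 85.4 kcal/mol in electronic energy above the minimum at the reactant end of the path at ωB97M-V/def2-TZVP//B3LYP-D3(BJ)/def2-SVP in the gas phase. The blind forecast of 52.0 kcal/mol for the barrier in electronic energy above the minimum at the reactant end of the path at B3LYP-D3(BJ)/def2-SVP in the gas phase lies 30.1 kcal/mol under the calculated value.

How does C3-C1 stand beside the other two bonds at this point? C7-C1 is further along than C3-C1 at the transition state, and C6-C7 is further along than C3-C1 at the transition state.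

Do the bonds change together or one after the other? To see that, ask where along the stretch each bond reaches the midpoint of its change. C6-C7 is half changed at 40% of the stretch of the path in which the bonds change, C7-C1 is half changed at 53% of that stretch, and C3-C1 is half changed at 69% of that stretch. Along the path C6-C7 changes before C3-C1. Now the sequence: the blind forecast that C3-C1 would change before C7-C1 along the path does not hold: along the path C7-C1 changes before C3-C1. And the overall shape of the path? The forecast that the path would run in two stages does not hold: the path runs in one stage.

Go on past the top, down the far side, and read the same three bonds once more at the last point I will show you.

99% into the stretch of the path in which the bonds change, the electronic energy at B3LYP-D3(BJ)/def2-SVP in the gas phase stands at 34.2 kcal/mol above the minimum at the reactant end of the path; C7-C1 is 1.54 Å long (bond order 0.95), C3-C1 is 2.23 Å long (0.13), C6-C7 is 2.62 Å long (0.01). At 99% of that stretch the path is not yet at its end: the energy there lies 16.8 kcal/mol above the minimum at the product end of the path. The calculation gives a reaction energy of 17.4 kcal/mol in electronic energy between the minima at the two ends of the path at B3LYP-D3(BJ)/def2-SVP in the gas phase.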